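Question: when the diazo ester `COC(=O)C(C)=[N+]=[N-]` adds to the alkyne `C#Cc1ccncc1`, what does each of the two possible orientations look like at its transition state, and what barrier does it have?

Answer: start with the labelled molecules. In `COC(=O)[C:1](C)=[N+:5]=[N-:8]` the carbon C1 bears a methyl group and the ester group and is bonded to N5, and N5 is bonded to the terminal nitrogen N8. In `c1cc([C:6]#[CH:4])ccn1` the triple bond joins C6 and C4: C6 bears the pyridine ring, and C4 bears a hydrogen atom. The reacting ends of the diazo ester are C1 and N8, and those of the alkyne are C4 and C6. Two pairings are open. On the substituted carbon at carbon path, C1 bonds to C6 and N8 bonds to C4: `COC(=O)[C:1](C)=[N+:5]=[N-:8].c1cc([C:6]#[CH:4])ccn1>>COC(=O)[C@:1]1(C)[N:5]=[N:8][CH:4]=[C:6]1c1ccncc1`. On the substituted carbon at nitrogen path, C1 bonds to C4 and N8 bonds to C6: `COC(=O)[C:1](C)=[N+:5]=[N-:8].c1cc([C:6]#[CH:4])ccn1>>COC(=O)[C@@:1]1(C)[N:5]=[N:8][C:6](c2ccncc2)=[CH:4]1`. Each path forms two bonds and closes a five-membered ring of C1, N5, N8, C4 and C6. In both products C1-N5 drops to a single bond, C4-C6 drops to a double bond, and C1 is a ring carbon bearing the methyl and ester groups. The products differ in the place of the pyridine ring: in `COC(=O)[C@:1]1(C)[N:5]=[N:8][CH:4]=[C:6]1c1ccncc1` its carbon C6 stands next to C1, and in `COC(=O)[C@:1]1(C)[CH:4]=[C:6](c2ccncc2)[N:8]=[N:5]1` C6 stands next to N8.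

The forecaster reasoned that the main interaction would be donation from the carbon end of the diazo ester into the alkyne. It reasoned that the electron-withdrawing pyridine ring would polarize the triple bond and would give the accepting orbital its largest lobe at C4. The forecaster expected that C1 would pair with C4 and N8 with C6 on these electronic grounds. The forecaster thought that the methyl and ester groups on C1 would make a new bond to the bare C4 more comfortable than one to C6 with its ring. The forecaster expected that the substituted carbon at nitrogen path would have the clearly lower barrier.

The setting, unless another is named: electronic energy, ωB97M-V/def2-TZVP//B3LYP-D3(BJ)/def2-SVP, the gas phase, with a barrier measured from the separated molecules. The blind forecast that the substituted carbon at nitrogen path would have the lower barrier does not hold: the barrier in electronic energy above the separated molecules at ωB97M-V/def2-TZVP//B3LYP-D3(BJ)/def2-SVP in the gas phase on the substituted carbon at carbon path, 17.0 kcal/mol, and that on the substituted carbon at nitrogen path, 16.0 kcal/mol, are about the same.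

Now the two saddle points. The bond orders are of Wiberg's kind, in the IAO basis, at B3LYP-D3(BJ)/def2-SVP. The reacting atoms form a ring of five atoms in both transition states, and the carbonyl group on C1 is s-trans in both. At the saddle point joining C1 to C6, the optimised structure has 2.35 Å for C1-C6 and 2.09 Å for N8-C4 at the transition state of the substituted carbon at carbon path. In terms of bond order, C1-C6 has covered 25% of the way to its product bond order, and N8-C4 has covered 32% of the way to its product bond order. Turning to the orientation that joins C1 to C4, the calculation has 2.12 Å for C1-C4 and 2.40 Å for N8-C6 at the transition state of the substituted carbon at nitrogen path. In bond order again, C1-C4 has covered 35% of the way to its product bond order, and N8-C6 has covered 21% of the way to its product bond order. The transition state is early in both paths.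

Now the two barriers side by side: the barrier in electronic energy above the separated molecules at ωB97M-V/def2-TZVP//B3LYP-D3(BJ)/def2-SVP in the gas phase of the substituted carbon at nitrogen path and that of the substituted carbon at carbon path lie 0.9 kcal/mol apart, which counts as about the same. The substituted carbon at nitrogen path and the substituted carbon at carbon path lie too close to name a winner. For the two products, the reaction energy in electronic energy between the separate, relaxed molecules of the two sides at ωB97M-V/def2-TZVP//B3LYP-D3(BJ)/def2-SVP in the gas phase on the substituted carbon at carbon path, -50.0 kcal/mol, and that on the substituted carbon at nitrogen path, -50.0 kcal/mol, are about the same. Turning to the level used for the geometries, the barrier in electronic energy above the separated molecules at B3LYP-D3(BJ)/def2-SVP in the gas phase on the substituted carbon at carbon path, 12.4 kcal/mol, and that on the substituted carbon at nitrogen path, 12.5 kcal/mol, are about the same.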